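I start from the drawing: `CS[C:5](=[S:6])[O:3][CH2:9][CH2:4]c1ccco1>>CS[C:5]([SH:6])=[O:3].c1coc([CH:4]=[CH2:9])c1`.

The forecaster thought that S6 would reach over for H4 on C4 in one concerted pass. It reasoned that C9-O3 would let go in that same pass. It judged that a ring of six atoms would allow the hydrogen transfer and the cleavage to run together. It assumed that nothing ionic would have to build up.

As drawn, from left to right, this step is a Chugaev elimination.

I read the drawing myself before going on. C5 carries S6 by a double bond and O3 by a single bond. C5 also carries the sulfur of a methylthio group. O3 runs on to C9, a methylene carbon. C9 is joined to C4, and C4 holds H4 and the furan ring. The furan ring keeps its bonds as drawn. H4-S6 forms. H4-C4 breaks. C9-O3 breaks. O3-C5 rises to a double bond. C5-S6 drops to a single bond. C4-C9 rises to a double bond. Two molecules leave the step. I commit to that reading.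

I turn to the height of the climb. The forecaster argued that trading a weak thiocarbonyl bond for a carbonyl would keep the barrier far below that of a simple ester elimination. It reasoned that the furan ring on C4 would conjugate with the developing double bond. It expected the furan ring to spread the partial positive charge on C4 and C9. Both effects should lower the barrier relative to a plain alkyl chain.

Then the geometry. The forecaster pictured C9-O3 stretched beyond its resting length and still unsevered. It pictured H4-S6 on its way to a thiol bond and still somewhat longer than the final value. It concluded that both coordinates would be at a similar stage with the ring intact. The transition state should then sit in the middle of the path.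

Now I open the calculation, one question at a time. The level is ωB97M-V/def2-TZVP//B3LYP-D3(BJ)/def2-SVP in the gas phase and the energies are given in electronic energy, unless something else is named; a barrier is counted from the minimum at the reactant end of the path.

The climb comes out as a barrier of 45.2 kcal/mol in electronic energy above the minimum at the reactant end of the path at ωB97M-V/def2-TZVP//B3LYP-D3(BJ)/def2-SVP in the gas phase. The blind forecast of 37.5 kcal/mol for the barrier in electronic energy above the minimum at the reactant end of the path at ωB97M-V/def2-TZVP//B3LYP-D3(BJ)/def2-SVP in the gas phase came out 7.7 kcal/mol too low.

The balance of the step is a 5.6 kcal/mol reaction energy in electronic energy between the minima at the two ends of the path at ωB97M-V/def2-TZVP//B3LYP-D3(BJ)/def2-SVP in the gas phase.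

Next I want the saddle point itself. It has a single imaginary frequency of 742i cm-1, and the path runs in one stage. I follow that mode bond by bond. H4-S6 makes up 49% of the stretching of the three forming and breaking bonds in the imaginary mode. H4-C4 makes up 45% of the stretching of the three forming and breaking bonds in the imaginary mode. C9-O3 makes up 6% of the stretching of the three forming and breaking bonds in the imaginary mode.

Now the distances, beginning with the carbon-oxygen bond. The calculation has C9-O3 measuring 1.44 Å at the reactant end of the path. Next comes C9-O3 measuring 2.00 Å at the transition state. The forecast of 2.05 Å for C9-O3 came out 0.05 Å too long, which counts as a hit.

Sulfur is my next stop. Here I find H4-S6 measuring 1.76 Å. The forecast of 1.65 Å for H4-S6 came out 0.11 Å too short. I also note H4-S6 measuring 1.36 Å at the product end of the path.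

The hydrogen's old partner remains. I read H4-C4 measuring 1.10 Å at the reactant end of the path, then H4-C4 measuring 1.27 Å at the transition state.

By bond order is meant the Wiberg bond order in the IAO basis, by charge the IAO charge, at B3LYP-D3(BJ)/def2-SVP.

I read off H4-S6 with a bond order of 0.36 at the transition state, H4-C4 with a bond order of 0.53 and C9-O3 with a bond order of 0.37. Around the ring stand C4-C9 with a bond order of 1.31, O3-C5 with a bond order of 1.49 and C5-S6 with a bond order of 1.30. The bond order of H4-C4 at the transition state, 0.53, is larger than that of C9-O3, 0.37.

I place each bond on its own way. H4-S6 has covered 38% of the way to its product bond order at the transition state. H4-C4 has covered 43% of the way to its product bond order. C9-O3 has covered 60% of the way to its product bond order. C9-O3 is further along than H4-C4 at the transition state. By this measure C9-O3 is also ahead of H4-S6, whereas the forecaster expected these two to be at a similar stage. The three forming and breaking bonds have made 47% of their change in bond order on average at the transition state.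

The blind forecast that the transition state would be central holds: this is a central transition state.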